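Start with what the forecaster could see: the structures, the bonds that change, the level, the medium and the question asked. What it could not see was any number from the calculation. Here is the step as drawn: `C[C@H](c1ccccc1Cl)[CH:8]=[O+:2][BH3-:9]>>C[C@H](c1ccccc1Cl)[CH2:8][O:2][BH2:9]`. The step drawn here, read from left to right, is a hydride shift from boron to carbon in the Lewis adduct of a borane and a carbonyl compound.

Read the left side with me. O2 is doubly bonded to C8 and singly bonded to B9, and B9 still carries H9. O2 bears a formal plus and B9 a formal minus. The carbon next to C8 carries a methyl group and a chlorophenyl ring. On the right side those formal charges are gone. What has to happen? H9-C8 forms, B9-H9 breaks, and C8-O2 drops to a single bond.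

Now think along with the forecaster. The forecaster reasoned that the step should be quite exothermic because a strong boron-oxygen bond and a new carbon-hydrogen bond would replace a weak boron-hydrogen bond. The forecaster concluded that the transition state should sit on the reactant side. It expected B9-H9 to be only modestly stretched at that point, and it expected H9-C8 to be still long. How high would the barrier be? The forecaster argued that the boron on O2 would leave C8 strongly electrophilic. It judged that the substituents would matter only modestly. It expected the chlorophenyl ring to nudge the barrier slightly down. It reasoned that the branched carbon would cost little because the migrating group was a single hydrogen. The cyclic arrangement should keep the barrier from being negligible, but it should still be low when counted from the adduct minimum.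

Now leave the forecast and open the calculation. The path has a single stage, and the saddle point on it has a single imaginary frequency of 248i cm-1. Take the bond that breaks. Start at the reactant end of the path, with B9-H9 measuring 1.22 Å at the reactant end of the path. Move along the path and you reach B9-H9 measuring 1.24 Å at the transition state. The forecast of 1.38 Å for B9-H9 is 0.14 Å longer than the calculated value.

What about the bond being made? The product end of the path has H9-C8 measuring 1.10 Å at the product end of the path. Step back along the path and you meet H9-C8 measuring 2.10 Å at the transition state. The forecast of 1.48 Å for H9-C8 is 0.62 Å shorter than the calculated value. And what moves in the imaginary mode? Of the stretching of the two forming and breaking bonds in the imaginary mode, H9-C8 makes up 99%, and of the stretching of the two forming and breaking bonds in the imaginary mode, B9-H9 makes up 1%.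

Bond orders come next, and here bond orders are Wiberg bond orders in the IAO basis and charges are IAO charges, at B3LYP-D3(BJ)/def2-SVP. How far has each bond come? The two bonds that form and break show H9-C8 with a bond order of 0.06 at the transition state and B9-H9 with a bond order of 0.89. Around the oxygen you find C8-O2 with a bond order of 1.54 and B9-O2 with a bond order of 0.52. H9-C8 has made 3% of its change in bond order, and B9-H9 has made 8% of its change in bond order. On average the two forming and breaking bonds stand at 6% of their change in bond order. Beside these stands a synchronicity of 0.57 at the transition state. The blind forecast that the transition state would be early holds: the saddle point is early.

That leaves the energies. Energies are given in electronic energy with zero-point energy at ωB97M-V/def2-TZVP//B3LYP-D3(BJ)/def2-SVP in the gas phase and a barrier is counted from the minimum at the reactant end of the path, unless something else is named. The step as a whole comes with a -35.8 kcal/mol reaction energy between the minima at the two ends of the path, in electronic energy with zero-point energy at ωB97M-V/def2-TZVP//B3LYP-D3(BJ)/def2-SVP in the gas phase. And the climb to the saddle point? The calculation arrives at a barrier that comes to 12.1 kcal/mol above the minimum at the reactant end of the path, in electronic energy with zero-point energy at ωB97M-V/def2-TZVP//B3LYP-D3(BJ)/def2-SVP in the gas phase. The blind forecast of 8.0 kcal/mol for the barrier in electronic energy with zero-point energy above the minimum at the reactant end of the path at ωB97M-V/def2-TZVP//B3LYP-D3(BJ)/def2-SVP in the gas phase lies 4.1 kcal/mol under the calculated value.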